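`NC(=O)[c:8]1o[n:3][c:2](N)[cH:9]1`

What happens to this isoxazole in the step, and how far does its barrier depend on the way it is calculated?

Let us read the drawing together: a carboxamide group sits on C8 and an amino group on C2, and the step is `NC(=O)[c:8]1o[n:3][c:2](N)[cH:9]1>>NC(=O)[C:8]12O[N:3]1[C:2](N)=[CH:9]2`. What changes in this step is this: a carbon-nitrogen bond forms, an aromatic carbon-carbon bond becomes a double bond, an aromatic carbon-carbon bond becomes a single bond, an aromatic carbon-nitrogen bond becomes a single bond, an aromatic carbon-oxygen bond becomes a single bond and an aromatic nitrogen-oxygen bond becomes a single bond; the class of this step holds steps that start from one molecule, taken from two public data sets and computed anew, that share one pattern of such changes with it. Membership goes by the changing bonds and by which of them share an atom, not by what else the molecule bears; the largest member has 10 non-hydrogen atoms.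

The reactant is a five-membered aromatic ring of C8, C9, C2, N3 and one oxygen, and that oxygen links C8 to N3. C9 carries the ring hydrogen, and N3 carries nothing beyond its two ring neighbours. C8 and N3 share the oxygen as a neighbour, and C8-N3 forms across the ring. C8-C9 drops to a single bond, C2-N3 drops to a single bond, and C2-C9 rises to a double bond. The product has two fused rings that share the new bond: a three-membered ring of C8, N3 and the oxygen, and a four-membered ring of C8, C9, C2 and N3. C8 now bears four single bonds, to the oxygen, N3, C9 and the carboxamide carbon, and N3 bears three, to the oxygen, C8 and C2.

Counted from the minimum at the reactant end of the path: electronic energies, gas phase, geometries from B3LYP-D3(BJ)/def2-SVP throughout. The barrier of this step: 91.2 kcal/mol at B3LYP/def2-SVP; 91.4 kcal/mol at B3LYP-D3(BJ)/def2-SVP; the move, +0.2 kcal/mol. Among the 33 steps of its class computed alike the median move is +0.4 kcal/mol; between 0.0 kcal/mol and +0.7 kcal/mol lie eight of ten: this step lies inside that span. A small median move, +0.4 kcal/mol: the allowance is what to mind; for a next step of this class computed alike, add the class's median to its barrier at B3LYP/def2-SVP and allow 0.4 kcal/mol either way for the barrier at B3LYP-D3(BJ)/def2-SVP: it held in eight of ten or more of these steps. With nothing added this step's barriers at B3LYP/def2-SVP and at B3LYP-D3(BJ)/def2-SVP lie 0.2 kcal/mol apart; the class's median added gives a sum of 91.6 kcal/mol, 0.2 kcal/mol away: within the allowance. The 33 steps counted include this step.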